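Notes to self on the decarboxylation of `C[CH2:4][O:5][C:8](=O)[NH:9]O`. The forecaster thought at once of an alkyl shift tied to a fragmentation. As drawn, the ethyl carbon C4 sits on the carbamate oxygen O5, O5 sits on the carbonyl carbon C8, and C8 carries N9, which also bears a hydroxyl group. The products are `C[CH2:4][NH:9]O` and `O=[C:8]=[O:5]`. To get there, C4-N9 forms, C4-O5 breaks and N9-C8 breaks. The reacting atoms C4, O5, C8 and N9 close a ring of four atoms at the transition state.

The forecaster pictured the step as an internal displacement at the saturated carbon by the nitrogen lone pair. It reasoned that such a displacement would want nucleophile, carbon and leaving group in a line, and that the small ring would refuse this. The forecaster argued that the migrating carbon has no pi system to relay electrons. It thought that the hydroxyl group and the neighbouring carbonyl should both make nitrogen a reluctant nucleophile. The gain from releasing carbon dioxide was expected to arrive only after the saddle and to do nothing much for the barrier. From all of this the forecaster concluded that the barrier should be very high.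

On geometry, the forecaster reasoned that the bond from the ethyl carbon to oxygen carries the alkyl transfer and should be stretched as in an ordinary displacement at carbon. The bond from nitrogen to the carbonyl carbon was expected to trail, since the forecaster thought that the carbonyl would turn into carbon dioxide only once the transfer had progressed. A balance of partly broken and partly made bonds should, in the forecaster's view, put the saddle point in the middle of the path.

Now the computed side, geometry to start with. For the leaving-group bond, the optimised structures have C4-O5 at 1.43 Å at the reactant end of the path and C4-O5 at 2.21 Å at the transition state. On that stretch, the forecast of 2.05 Å for C4-O5 is 0.16 Å shorter than the calculated value. The other breaking bond is found as N9-C8 at 1.39 Å at the reactant end of the path and N9-C8 at 1.48 Å at the transition state. The forecast of 1.75 Å for N9-C8 is 0.27 Å longer than the calculated value. The new bond appears as C4-N9 at 2.30 Å, against C4-N9 at 1.46 Å at the product end of the path.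

Next question: how far has each bond come at the saddle? A convention to write down once: charges are IAO charges and bond orders are Wiberg bond orders in the IAO basis, at B3LYP-D3(BJ)/def2-SVP. By that count C4-O5 has made 66% of its change in bond order at the transition state, while C4-N9 has made 31% of its change in bond order. For the third bond, N9-C8 has made 24% of its change in bond order, and the three forming and breaking bonds have made 41% of their change in bond order on average. The calculation also reports a synchronicity of 0.68 at the transition state, and the path runs in one stage. As for the sequence, along the path C4-O5 changes before N9-C8. Where the saddle sits on the path: the blind forecast that the transition state would be central holds: the saddle point is central.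

One look at charges, on the oxygen that leaves with the carbon dioxide: O5 carries a charge of -0.33 e on O5 at the reactant end of the path and a charge of -0.51 e on O5 at the transition state.

Finally the energies. Convention, again noted once: barriers are counted from the minimum at the reactant end of the path; unless something else is named they are given in electronic energy, in the gas phase, at ωB97M-V/def2-TZVP//B3LYP-D3(BJ)/def2-SVP. The whole step comes with a reaction energy of -16.1 kcal/mol in electronic energy between the minima at the two ends of the path at ωB97M-V/def2-TZVP//B3LYP-D3(BJ)/def2-SVP in the gas phase. Two other functionals for reference: a 55.8 kcal/mol barrier in electronic energy above the minimum at the reactant end of the path at B3LYP-D3(BJ)/def2-SVP in the gas phase, and a 63.9 kcal/mol barrier in electronic energy above the minimum at the reactant end of the path at M06-2X/def2-TZVP//B3LYP-D3(BJ)/def2-SVP in the gas phase. The number I want to remember is a 59.6 kcal/mol barrier in electronic energy above the minimum at the reactant end of the path at ωB97M-V/def2-TZVP//B3LYP-D3(BJ)/def2-SVP in the gas phase. The blind forecast of 60.0 kcal/mol for the barrier in electronic energy above the minimum at the reactant end of the path at ωB97M-V/def2-TZVP//B3LYP-D3(BJ)/def2-SVP in the gas phase lies 0.4 kcal/mol over the calculated value and counts as a hit.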